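In the reactant `COC/[CH:8]=[CH:7]/[CH2:1][SiH2:9]C`, Si9 carries a methyl group and two hydrogens, and its remaining bond runs to the methylene carbon C1. C1 is attached to C7, C7 is double-bonded to C8, and C8 bears a methoxymethyl group. The step is drawn as `COC/[CH:8]=[CH:7]/[CH2:1][SiH2:9]C>>COC[C@H:8]([CH:7]=[CH2:1])[SiH2:9]C`. As drawn, from left to right, this step is a 1,3-silyl shift of an allylsilane. Read from the drawing, Si9-C1 breaks and Si9-C8 forms, so the silyl group passes from one end of the three-carbon unit to the other. C1-C7 rises to a double bond and C7-C8 drops to a single bond, which leaves C8 with silicon, a hydrogen, the methoxymethyl group and a vinyl group in the product `[CH2:1]=[CH:7][C@@H:8](COC)[SiH2:9]C`. The two ends of the unit differ: C1 carries only hydrogens besides silicon, while C8 carries the side chain. Do these bond changes take place in one event? How far does silicon stand from each end at the saddle point, and how far has each bond come there?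

Along the path the bonds change in one stage. The optimised transition structure has lengths of 2.33 Å for Si9-C8 and 2.36 Å for Si9-C1 at the transition state. The two ends of the path have Si9-C1 measuring 1.91 Å at the reactant end of the path and Si9-C8 measuring 1.92 Å at the product end of the path. To follow the progress of each bond, note that by bond order is meant the Wiberg bond order in the IAO basis, by charge the IAO charge, at B3LYP-D3(BJ)/def2-SVP. The two bonds to silicon stand at Si9-C8 with a bond order of 0.24 at the transition state and Si9-C1 with a bond order of 0.25. The carbon frame has C1-C7 with a bond order of 1.31 and C7-C8 with a bond order of 1.27. Which of the two bonds to silicon has come further? Si9-C8 has made 26% of its change in bond order, and Si9-C1 has made 74% of its change in bond order. At the transition state, Si9-C8 is less advanced than Si9-C1. Where, then, does the saddle point lie between the two ends? On average the two forming and breaking bonds stand at 50% of their change in bond order at the transition state, and the calculation gives a synchronicity of 0.52 at the transition state. The saddle point is central.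

Does the charge on the reacting atoms shift on the way up? Silicon starts as Si9 with a charge of 0.80 e at the reactant end of the path and appears as Si9 with a charge of 0.91 e at the transition state. The carbon that silicon approaches starts as C8 with a charge of -0.17 e at the reactant end of the path and appears as C8 with a charge of -0.31 e at the transition state. The carbon that silicon leaves starts as C1 with a charge of -0.51 e at the reactant end of the path and appears as C1 with a charge of -0.45 e at the transition state.

How high is the barrier, and where does the step end? Unless something else is named, an energy here is an electronic energy with zero-point energy at ωB97M-V/def2-TZVP on geometries from B3LYP-D3(BJ)/def2-SVP in the gas phase, and a barrier is counted from the reactant at its lowest located minimum. The climb to the saddle point comes out as a barrier of 48.7 kcal/mol in electronic energy with zero-point energy above the reactant at its lowest located minimum at ωB97M-V/def2-TZVP//B3LYP-D3(BJ)/def2-SVP in the gas phase. For the end of the step, the calculation has a reaction energy in electronic energy with zero-point energy between the separate, relaxed molecules of the two sides at ωB97M-V/def2-TZVP//B3LYP-D3(BJ)/def2-SVP in the gas phase that comes to 1.5 kcal/mol.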